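The forecaster saw the structures and the bonds that change, and it saw no number of the calculation. The step put before it is `C1CN(c2nc(c3cc(OC)c(cc3n2)OC)N)CCN1C(=O)/C=C/c1[cH:5][cH:1][c:4](OC)c(OC)c1OC.[CH3:7]>>c1c(c(cc2c(N)nc(N3CCN(CC3)C(/C=C/C3[CH:5][C@@H:1]([CH3:7])[C:4](OC)=C(C=3OC)OC)=O)nc12)OC)OC`. The step is an attack of a small carbon radical on a carbon of a six-membered aromatic ring.

In the substrate, C1 and C5 each carry a hydrogen, and C4 carries a methoxy group. In the product, C1 is bonded to C7 and keeps its hydrogen. C5-C1 and C1-C4 are drawn there as single bonds. One bond forms, C1-C7.

The forecaster reasoned that C1 would change from a flat ring carbon to a tetrahedral one. It thought that the ring would give up its aromatic stabilization. It argued that the new carbon-carbon sigma bond would more than repay this loss. The forecaster concluded that the step should release energy, though not strongly, and that its transition state should be early.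

The forecaster expected the unpaired electron of the adduct to spread over C5, C4 and the ring carbon para to C1. It thought that the methoxy groups on two of those positions would offer some stabilization. The vinyl amide side chain was expected to give little direct help to the adduct. The forecaster reasoned that the mildly nucleophilic methyl radical would gain no polar acceleration from the electron-rich ring. It judged that the donor groups might slightly offset the gain from radical stabilization. The barrier should then lie close to that of the parent addition to an unsubstituted benzene ring. The forecaster expected the early transition state to leave C1-C7 long.

For the energies, the measure is gas-phase electronic energy, from the isolated molecules. The origin of both energies and geometries is OrbMol v2 (a neural network potential).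

The calculation gives a reaction energy of -13.1 kcal/mol, between the isolated, relaxed molecules of the two sides. The addition carries a barrier of 11.0 kcal/mol. The blind forecast of 8.0 kcal/mol for the barrier was 3.0 kcal/mol too low. One starting conformer underlies the barrier.

Geometry is the remaining question, beginning with the two ring bonds that share C1. The optimised structures have C5-C1 of length 1.39 Å at the start of the path and C1-C4 at 1.39 Å at the path's start. Next come C5-C1 at 1.41 Å at the transition state and C1-C4 at 1.42 Å at the saddle. The remaining lengths are C5-C1 at 1.50 Å at the path's product end, C1-C4 at 1.50 Å at the path's product end and C1-C7 at 1.54 Å at the product end of the path. The new bond itself appears as C1-C7 at 2.15 Å at the saddle point, and the forecast of 2.28 Å for C1-C7 turned out 0.13 Å too long. The potential aims to copy ωB97M-V/def2-TZVPD. A fit to DFT on related steps raised the energy of the separated reactants by four tenths of a kcal/mol.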